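`CS[C:4]([O:7][C@@H:8](CC(=O)C(F)(F)F)[CH2:1]C)=[S:9]>>C/[CH:1]=[CH:8]/CC(=O)C(F)(F)F.CS[C:4](=[O:7])[SH:9]`

`COC(=O)CC[C@H:8]([CH2:1]C)[O:7][C:4](SC)=[S:9]>>COC(=O)CC/[CH:8]=[CH:1]/C.CS[C:4](=[O:7])[SH:9]`

The pair shown is made of two reactions of a single class: each time, from left to right as drawn, a Chugaev elimination.

The single change between the two structures is one group on a methylene carbon: a trifluoroacetyl group in the trifluoroacetyl member, a (methoxycarbonyl)methyl group in the (methoxycarbonyl)methyl member. On the left of each arrow stands one molecule, a xanthate ester. C8 carries O7, O7 is bonded to C4, and C4 carries S9 through a double bond and also a methylthio group. C1, the neighbour of C8, carries a methyl group and the hydrogen H1. On the right of each arrow stand two molecules. One is an alkene, with its double bond between C1 and C8. The other is a small sulfur compound in which C4 carries O7 through a double bond, and S9 now bears the former H1. Reading across the arrow, H1-S9 is the new bond, while H1-C1 and C8-O7 are gone. C1-C8 rises to a double bond, O7-C4 rises to a double bond, and C4-S9 drops to a single bond. The methylene that carries the changed group is joined to C8 on both sides of the arrow. The changed group therefore stands further off from the atoms whose bonds change, with that methylene between it and C8.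

The level B3LYP-D3(BJ)/def2-SVP and electronic energy are common to the four reaction energies; right-hand side less left-hand side, taken between the separate, relaxed molecules of the two sides: that is either member's reaction energy; the four numbers rest on the structures optimised in the gas phase; two reaction energies within 1.0 kcal/mol of each other are too close to call; otherwise the more negative one is named as the lower.

Taken in the gas phase, the reaction energy is 17.1 kcal/mol in the trifluoroacetyl member's case and 18.0 kcal/mol in the (methoxycarbonyl)methyl member's; neither is named as the lower, since 0.9 kcal/mol is too close to call.

In a conductor-like polarizable continuum model of acetonitrile the trifluoroacetyl member shows a reaction energy of 15.7 kcal/mol, the (methoxycarbonyl)methyl member one of 16.8 kcal/mol: the trifluoroacetyl member is lower in reaction energy by 1.1 kcal/mol.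

On paper, the (methoxycarbonyl)methyl member's reaction forwards and the trifluoroacetyl member's backwards add up to an exchange, whose energy is the (methoxycarbonyl)methyl member's reaction energy less the trifluoroacetyl member's.

From the gas phase to the conductor-like model of acetonitrile, -1.4 kcal/mol is the shift of the trifluoroacetyl member's reaction energy and -1.2 kcal/mol that of the (methoxycarbonyl)methyl member's: the difference goes from +0.9 kcal/mol to +1.1 kcal/mol, a change of 0.2 kcal/mol.

For 124 counted pairs from 141 reactions of the class, a pair's difference changes by a median of 0.6 kcal/mol, against 1.2 kcal/mol for a reaction energy alone, both as sizes; in eight pairs out of ten the change is 1.2 kcal/mol or less; for the 96 pairs that can be ranked in the gas phase, the ranking in the conductor-like model of acetonitrile is the same in 84, reversed in none and too close to call in 12; the pairs counted for the class include this pair.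

On a further pair from this class, take the difference as it stands in the gas phase and use that value in the conductor-like model of acetonitrile: eight pairs out of ten stay within 1.2 kcal/mol; in 84 of the 96 ranked pairs the lower member stays the same; a difference changes by 0.6 kcal/mol in the median, a reaction energy on its own shifts by 1.2 kcal/mol: at least twice as much; the counts compare one setting with the other and give no verdict on the continuum model.

Held against that rule, this pair's difference changes by 0.2 kcal/mol, within the rule's 1.2 kcal/mol; in the gas phase no lower member can be named, while in the conductor-like model of acetonitrile the trifluoroacetyl member lies lower.

How often such an estimate holds was counted on some computed cases of the class; for further cases it may hold less often.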